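At one end of the chain in `C[Si](C)(C)[C:2](/[CH:9]=[CH:3]\[CH:1]=[CH:8]/[CH3:11])=[CH:4]\Cl>>C[Si](C)(C)/[C:2](=[CH:9]/[CH:3]=[CH:1]\[CH:8]=[CH2:11])[CH2:4]Cl`, the methyl carbon C11 carries H11. At the other end, C4 carries a chlorine, and its neighbour C2 carries the trimethylsilyl group. Between C2 and C11 lie C9, C3, C1 and C8, each with one hydrogen.

Which bonds change? H11-C11 breaks and H11-C4 forms. Along the chain, C11-C8, C1-C3 and C9-C2 each rise to a double bond. C8-C1, C3-C9 and C2-C4 each drop to a single bond.

The step drawn here, read from left to right, is a [1,7]-sigmatropic hydrogen shift.

How high should the barrier lie? The forecaster reasoned that the silyl group and the chlorine would matter only modestly. It expected the cost to come from a carbon-hydrogen bond that must be largely broken and a chain that must coil tightly.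

Which side should lie lower? The forecaster reasoned that both sides would keep a conjugated triene. It thought that the loss of alkene substitution would cost a little. It thought that moving the chlorine from a vinylic to a saturated position would cost a little too. It expected the product to win some of that back around the silyl group. The forecaster concluded that the product should lie above the reactant.

So how high is the saddle point? Unless something else is named, an energy here is an electronic energy at ωB97M-V/def2-TZVP on geometries from B3LYP-D3(BJ)/def2-SVP in the gas phase, and a barrier is counted from the reactant at its lowest located minimum. The step meets a barrier in electronic energy above the reactant at its lowest located minimum at ωB97M-V/def2-TZVP//B3LYP-D3(BJ)/def2-SVP in the gas phase that comes to 28.4 kcal/mol. The blind forecast of 27.0 kcal/mol for the barrier in electronic energy above the reactant at its lowest located minimum at ωB97M-V/def2-TZVP//B3LYP-D3(BJ)/def2-SVP in the gas phase was 1.4 kcal/mol too low, which counts as a hit.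

What do the other kinds of energy make of the same saddle point? Zero-point energy comes first, with a barrier in electronic energy with zero-point energy above the reactant at its lowest located minimum at ωB97M-V/def2-TZVP//B3LYP-D3(BJ)/def2-SVP in the gas phase that comes to 26.3 kcal/mol. The enthalpy of activation is the difference in enthalpy between the saddle point and the reactant, that is, the electronic energy difference with the zero-point energy and the thermal energy included. Enthalpy is next, with a barrier in enthalpy above the reactant at its lowest located minimum at ωB97M-V/def2-TZVP//B3LYP-D3(BJ)/def2-SVP in the gas phase that comes to 25.3 kcal/mol.

And free energy? The harmonic treatment yields a barrier in free energy (harmonic, 1 atm) above the reactant at its lowest located minimum at ωB97M-V/def2-TZVP//B3LYP-D3(BJ)/def2-SVP in the gas phase that comes to 28.4 kcal/mol. Treating the low modes after Grimme brings a barrier in free energy (low modes after Grimme, 1 atm) above the reactant at its lowest located minimum at ωB97M-V/def2-TZVP//B3LYP-D3(BJ)/def2-SVP in the gas phase that comes to 27.7 kcal/mol. With the standard state moved, the harmonic treatment shows a barrier in free energy (harmonic, 1 M) above the reactant at its lowest located minimum at ωB97M-V/def2-TZVP//B3LYP-D3(BJ)/def2-SVP in the gas phase that comes to 28.4 kcal/mol. The same move for the Grimme treatment yields a barrier in free energy (low modes after Grimme, 1 M) above the reactant at its lowest located minimum at ωB97M-V/def2-TZVP//B3LYP-D3(BJ)/def2-SVP in the gas phase that comes to 27.7 kcal/mol.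

Where does the step lead? The step carries a 3.5 kcal/mol reaction energy in electronic energy between the minima at the two ends of the path at B3LYP-D3(BJ)/def2-SVP in the gas phase. The calculation gives a 3.2 kcal/mol reaction energy in electronic energy between the minima at the two ends of the path at ωB97M-V/def2-TZVP//B3LYP-D3(BJ)/def2-SVP in the gas phase. Next stands a 0.3 kcal/mol reaction energy in electronic energy between the separate, relaxed molecules of the two sides at ωB97M-V/def2-TZVP//B3LYP-D3(BJ)/def2-SVP in the gas phase. The blind forecast of 3.0 kcal/mol for the reaction energy in electronic energy between the separate, relaxed molecules of the two sides at ωB97M-V/def2-TZVP//B3LYP-D3(BJ)/def2-SVP in the gas phase was 2.7 kcal/mol too high.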